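How high is the barrier of this step, and what margin do I keep on a further step of its kind?

Let us begin with the groups on the reacting atoms, which the drawing gives directly: `CC[C:3]#[N+:2][CH2-:6].Clc1cccc([C:7]#[N:1])c1>>CC[C:3]1=[N:2][CH2:6][N:1]=[C:7]1c1cccc(Cl)c1`. As drawn, from left to right, this step is a 1,3-dipolar cycloaddition of a nitrile ylide to a cyano group.

In the ylide on the left, C3 carries an ethyl group and is joined by a triple bond to N2, which bears the formal positive charge. N2 is bonded in turn to C6, a methylene end with two hydrogens and the formal negative charge. The other molecule is an aromatic nitrile: C7 is the carbon of the cyano group, triple-bonded to N1, and it sits on a benzene ring with a chlorine meta to it. Two new bonds are drawn between the molecules. C3-C7 forms between the ethyl-bearing carbon of the ylide and the cyano carbon, and C6-N1 forms between the methylene end and the cyano nitrogen. C7-N1 is triple in the nitrile and double in the product. The triple bond of the ylide appears as a double bond there, and both formal charges are gone. The product holds a new five-membered ring, with the ethyl group on one ring carbon, the chlorophenyl group on the next, and a neutral methylene between the two nitrogens.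

Harmonic frequencies, geometries and energies all come from B3LYP-D3(BJ)/def2-SVP; ideal gases, 1 atm each, 298.15 K; both barriers are heights above the separated molecules; throughout this class two molecules meet at the saddle point. A Gibbs free energy of activation adds to the electronic barrier the changes in zero-point energy, thermal enthalpy and, times minus the temperature, entropy. The correction of +13.0 kcal/mol carries this step's electronic barrier, 3.8 kcal/mol, to the barrier in free energy, 16.8 kcal/mol. Taken alone the entropy term amounts to +12.3 kcal/mol; joining two freely moving molecules into one unit at the saddle point trades translation and rotation for vibration. With 34 of the class's steps counted the median correction is +13.3 kcal/mol; four in five range from +12.7 kcal/mol to +14.2 kcal/mol; the step told here lies inside that range. On a further step of the class add 13.3 kcal/mol to the electronic barrier and keep a margin of 0.9 kcal/mol: that held in at least four of five counted steps. For this step the sum is 17.1 kcal/mol, the computed barrier 16.8 kcal/mol: a gap of 0.3 kcal/mol, inside the margin.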